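The reactant `O=[c:5]1[nH][cH:4][c:9](O)[nH:8]1` is a five-membered ring. C5 is a carbonyl carbon that sits between two ring nitrogens, each of which bears a hydrogen; one of them is N8. N8 is joined on its other side to C9, which carries a hydroxyl group, and C9 is joined to C4, a ring carbon with one hydrogen. C4 in turn is bonded to the unlabelled nitrogen, which closes the ring back to C5. In the product `[H]/[N:8]=[C:9](\O)[C@@H:4]1N[C:5]1=O` that nitrogen, C4 and C5 make up a three-membered ring which keeps the carbonyl oxygen on C5, and C4 has become a stereocentre that carries C9 as a substituent outside the ring. Two bonds are redrawn: N8-C5 breaks, and C5-C4 forms. N8-C9 rises to a double bond, and C9-C4 drops to a single bond. The reacting atoms C5, N8, C9 and C4 form a ring of four atoms at the transition state, so C5 moves from one end of the three-atom unit to the other.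

The forecaster reasoned that the delocalisation of the nitrogen lone pairs and the hydroxyl oxygen around the five-membered ring would be destroyed. It reasoned further that the three-membered ring of the product would be costly and would keep its nitrogen out of conjugation with the carbonyl group. The hydroxyl group on C9 and the remaining nitrogen next to C5 were expected to help only slightly, so a very costly climb was expected. The forecaster assumed a product lying well above the reactant, and from this it inferred that the transition state should resemble the product. The forecaster argued that the old bond would have to lengthen before C5 could reach C4. An intermediate was not expected.

Two conventions come before the numbers: by bond order is meant the Wiberg bond order in the IAO basis, and what follows is electronic energy at B3LYP-D3(BJ)/def2-SVP in the gas phase wherever nothing else is named, with each barrier counted from the minimum at the reactant end of the path. The place to look is the pair of contacts that C5 makes, one to N8 and one to C4. The calculation finds that 25% into the stretch of the path in which the bonds change, the electronic energy at B3LYP-D3(BJ)/def2-SVP in the gas phase stands at 57.1 kcal/mol above the minimum at the reactant end of the path; C5-C4 is 2.13 Å long (bond order 0.06), N8-C5 is 1.77 Å long (0.69). The next thing to look at is the same pair of contacts at the top of the profile. There, 56% into that stretch the energy stands at 72.1 kcal/mol; C5-C4 is 2.03 Å long (bond order 0.25), N8-C5 is 2.18 Å long (0.24). On the position of this point, the blind forecast that the transition state would be late does not hold: judged by how far the bond changes have come, the transition state is central. On the sequence of the two bonds, the forecast that N8-C5 would change before C5-C4 along the path holds: along the path N8-C5 changes before C5-C4. As for the course of the path, the forecast that the path would run in one stage holds: the path runs in one stage. For the height of the climb the calculation gives a 72.1 kcal/mol barrier in electronic energy above the minimum at the reactant end of the path at B3LYP-D3(BJ)/def2-SVP in the gas phase. On the same geometries it gives a 70.7 kcal/mol barrier in electronic energy above the minimum at the reactant end of the path at ωB97M-V/def2-TZVP//B3LYP-D3(BJ)/def2-SVP in the gas phase. Concerning the height, the blind forecast of 75.0 kcal/mol for the barrier in electronic energy above the minimum at the reactant end of the path at B3LYP-D3(BJ)/def2-SVP in the gas phase came out 2.9 kcal/mol too high.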